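`C[C:2]1(C)[C:9](c2ccc(Br)cc2)=[CH:7][CH2:5][S:6]1(=O)=O`

The bonds at stake are C2-S6 and C5-S6, and I read them off the drawing: `C[C:2]1(C)[C:9](c2ccc(Br)cc2)=[CH:7][CH2:5][S:6]1(=O)=O>>C[C:2](C)=[C:9](c1ccc(Br)cc1)[CH:7]=[CH2:5].O=[S:6]=O`. Both break. S6 leaves with its two oxygens as sulfur dioxide. The step drawn here, read from left to right, is a cheletropic loss of sulfur dioxide from a 3-sulfolene to a diene.

Now the carbon skeleton. The ring has five atoms: C2, C9, C7, C5 and S6. C9-C7 is the ring double bond, and it drops to a single bond. C2-C9 rises to a double bond. C7-C5 rises to a double bond as well. Next I check the neighbours. C2 carries two methyl groups. C5 is a methylene. C9 holds the bromophenyl group, and C7 holds one hydrogen.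

I have two open questions. Does one sulfur bond go, leaving an intermediate, or do both go in one event? And how far has each changed at the top of the path?

I take the event itself. The path runs in one stage, and the optimised saddle point has a single imaginary frequency of 294i cm-1. Now the distances. The ring starts with C2-S6 at 1.89 Å at the reactant end of the path and C5-S6 at 1.83 Å. The saddle point has C2-S6 at 2.28 Å and C5-S6 at 2.40 Å at the transition state. Distance alone leaves me short, so I turn to bond orders. By bond order is meant the Wiberg bond order in the IAO basis, by charge the IAO charge. The bond order of C2-S6 at the transition state, 0.35, and that of C5-S6, 0.30, are about the same. What of the three carbon-carbon bonds in the ring? The same structure has a C2-C9 bond order of 1.26 at the transition state, a C7-C5 bond order of 1.41 and a C9-C7 bond order of 1.46.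

Where does that place this point between the two ends? The saddle point is central, and the two breaking bonds have made 57% of their change in bond order on average at the transition state.

Now I can ask about height. Here the level is B3LYP-D3(BJ)/def2-SVP in the gas phase, energies are told in electronic energy and a barrier is measured from the minimum at the reactant end of the path, save where something else is named. The climb comes out as a 21.7 kcal/mol barrier above the minimum at the reactant end of the path, in electronic energy at B3LYP-D3(BJ)/def2-SVP in the gas phase. One thing remains: where does the step end? The calculation closes it with a 2.6 kcal/mol reaction energy between the minima at the two ends of the path, in electronic energy at B3LYP-D3(BJ)/def2-SVP in the gas phase. With the geometries unchanged, a better level, ωB97M-V/def2-TZVP, gives this step a barrier of 35.3 kcal/mol and a reaction energy of +14.6 kcal/mol.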